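Looking at `Fc1ccccc1[C@:10]12[CH:9]=[CH:6][C@H:5]([CH:7]=[CH:1]1)[CH2:4][CH2:8]2>>Fc1ccccc1-[c:10]1[cH:9][cH:6][cH:5][cH:7][cH:1]1.[CH2:4]=[CH2:8]`, which bonds have to change, and how far along the path do they stand at the saddle point?

Start with the bonds that have to go: C10-C8 and C5-C4 break, and as drawn no bond forms between atoms that were unbonded in the reactant. As drawn, from left to right, this step is a retro-Diels-Alder loss of an alkene from a bicyclooctadiene to an arene.

Now take the structures one at a time. The reactant `Fc1ccccc1[C@:10]12[CH:9]=[CH:6][C@H:5]([CH:7]=[CH:1]1)[CH2:4][CH2:8]2` is bicyclic, with C10 and C5 as its two bridgeheads. Three bridges of two carbons each link them. C9 and C6 form one bridge, joined by a double bond. C1 and C7 form the second, also joined by a double bond. C8 and C4 form the third, two methylene carbons joined by a single bond. Going round through the two unsaturated bridges gives a six-membered ring of C10, C9, C6, C5, C7 and C1.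

Next, look at what the reacting atoms carry. C5 bears a hydrogen. C10 bears no hydrogen: its fourth bond goes to a phenyl ring, and that ring has a fluorine on the ortho carbon, the one next to the carbon attached to C10. C9, C6, C1 and C7 each bear one hydrogen, and C8 and C4 each bear two. So the two breaking bonds differ as drawn: C10-C8 ends at the carbon with the aryl group, and C5-C4 ends at the carbon with the hydrogen.

Now follow the atoms into the products. C8 and C4 leave as ethene, `[CH2:4]=[CH2:8]`, and C4-C8 rises to a double bond. The six-membered ring stays whole and becomes the arene of `Fc1ccccc1-[c:10]1[cH:9][cH:6][cH:5][cH:7][cH:1]1`. In that ring, C10-C9, C10-C1, C6-C5 and C5-C7 gain double-bond character, while C9-C6 and C7-C1 start as double bonds and end as ring bonds of the arene. C10 and C5 each start with four neighbours and end with three. The fluorinated ring stays on C10 throughout, so the product has two arene rings joined through C10. All of these changes belong to the same step.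

Counted from the minimum at the reactant end of the path, the energies are electronic, at B3LYP-D3(BJ)/def2-SVP in the gas phase; how far a bond has come is measured by the share made of its change in Wiberg bond order from end to end of the path. The barrier comes to 25.3 kcal/mol, the reaction energy to -11.7 kcal/mol. At the saddle point C10-C8 measures 2.16 Å (bond order 0.44) and C5-C4 measures 2.02 Å (bond order 0.52). The 43 steps of its class, computed alike, have a median of 50% for how far the two breaking bonds have come at the saddle point, and eight of ten lie between 49% and 50%; here it is 49% on the mean: this step lies at the lower edge of that span. Halved at the median of their reaction energies, -10.3 kcal/mol, these steps show a median of 49% at the saddle points of the more downhill half and of 50% in the other half: in this class the two halves do not part clearly; this step is of the more downhill half. Beside two other classes computed alike, from the most downhill on, each with its median reaction energy and the median of how far the bonds have come at its saddle points: 223 steps of the kind a 1,3-dipolar cycloaddition of a nitrone to an alkyne: -43.3 kcal/mol, 31%; this step's own class, 43 steps: -10.3 kcal/mol, 50%; 509 steps of the kind a Cope rearrangement: -2.0 kcal/mol, 49%. With the geometries unchanged, a better level, ωB97M-V/def2-TZVP, gives this step a barrier of 32.7 kcal/mol and a reaction energy of -5.3 kcal/mol. At ωB97M-V/def2-TZVP the median reaction energy for this step's class would be about -5 kcal/mol in place of -10.3 kcal/mol.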